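`O=[C:7]=[CH:9]C(F)(F)F.CC(C)(C)OC[CH:8]=[O:2]`

C9-C8 and C7-O2 are the two bonds that have to be made, and each joins atoms of different molecules. No drawn bond breaks outright: C9-C7 drops to a single bond from a carbon-carbon double bond, and C8-O2 drops to a single bond from a carbonyl double bond. With these labels, the reaction is `O=[C:7]=[CH:9]C(F)(F)F.CC(C)(C)OC[CH:8]=[O:2]>>CC(C)(C)OC[C@@H:8]1[C@@H:9](C(F)(F)F)[C:7](=O)[O:2]1`.

One partner is the ketene `O=[C:7]=[CH:9]C(F)(F)F`. C7 is its central carbon, doubly bonded to C9 on one side and to an unlabelled oxygen on the other. C9 is the end carbon; it bears one hydrogen and a trifluoromethyl group, so the ketene is monosubstituted.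

The other partner is the aldehyde `CC(C)(C)OC[CH:8]=[O:2]`. C8 is its formyl carbon, bearing one hydrogen, and O2 is its carbonyl oxygen. Beside C8 stands a methylene carbon, and that carbon carries a tert-butoxy group through the ether oxygen.

The product is `CC(C)(C)OC[C@@H:8]1[C@@H:9](C(F)(F)F)[C:7](=O)[O:2]1`. It contains a four-membered lactone ring of three carbons and one oxygen. Going round that ring, O2 is bonded to C7, C7 to C9, C9 to C8, and C8 back to O2. C7 keeps its unlabelled oxygen, which is the carbonyl oxygen of the lactone. The trifluoromethyl group stays on C9, which keeps its hydrogen, and the tert-butoxymethyl side chain stays on C8, which also keeps its hydrogen. These two substituents therefore stand on neighbouring ring carbons. C8 and C9 are both stereocentres, and the drawn structure fixes a configuration at each. The methylene carbon and the tert-butoxy group lie outside the ring.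

A card of this reaction's class is counted over 33 reactions that we have computed ourselves, each with a path that joins its two ends; each is, as drawn, a [2+2] cycloaddition of a ketene with a carbonyl compound to a beta-lactone; all of them pair a monosubstituted ketene with an aliphatic aldehyde, come from parent structures in which the group on the ketene's end carbon and the group on the methylene carbon beside the formyl group are varied, pair no halogen on the ketene's end carbon with a group bound through O, N, S or Se on that methylene carbon, and have 12 to 15 non-hydrogen atoms in all; of this reaction the same holds, and the card was counted without it. At ωB97M-V/def2-TZVP//B3LYP-D3(BJ)/def2-SVP in the gas phase, all energies are electronic; a barrier counts from the separated molecules. The card's barriers have a median of 19.9 kcal/mol, which is the card's estimate for this reaction; eight of ten lie between 12.9 kcal/mol and 23.4 kcal/mol. The card's test on itself: each member is left out in turn and given the median of the others; the mean absolute error is 4.0 kcal/mol, and 30% of the estimates lie within two kcal/mol. This reaction's calculated barrier is 23.1 kcal/mol. This barrier lies inside the span in which eight of ten of the card's barriers lie. The estimate came out 3.2 kcal/mol too low, a miss smaller than the card's mean error of 4.0 kcal/mol. At the saddle point, C9-C8 measures 2.22 Å to 2.47 Å in eight of ten of the card's reactions; the estimate, their median, is 2.37 Å, the calculated length 2.35 Å, 0.02 Å apart; C7-O2 measures 1.67 Å to 1.90 Å in eight of ten of the card's reactions; the estimate, their median, is 1.75 Å, the calculated length 1.61 Å, 0.14 Å apart. Which of the two forming bonds is the longer, the estimate has right: C9-C8. As judged by how far its bonds have changed, the saddle point is central.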